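`CC(C)O[CH2:5][CH2:3][Se@:1](C)=[O:7]`

H5-O7 has to be made, and H5-C5 and C3-Se1 have to be broken, in `CC(C)O[CH2:5][CH2:3][Se@:1](C)=[O:7]>>CC(C)O[CH:5]=[CH2:3].C[Se:1][OH:7]`.

As drawn, from left to right, this step is a selenoxide syn elimination.

What is the starting molecule? The reactant `CC(C)O[CH2:5][CH2:3][Se@:1](C)=[O:7]` is a single neutral molecule, and a chain of two carbons runs through it. At one end of the chain, C5 bears an isopropoxy group through the ether oxygen, along with two hydrogens, one of which is H5. At the other end, C3 bears two hydrogens and is bonded to Se1.

What surrounds the selenium? Se1 has three bonded partners as drawn: C3, a methyl group and O7. The bond to O7 is drawn double, and O7 has no other partner. Se1 is drawn with a defined configuration.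

Which atoms take part in the bond changes? One bond forms and two break. H5 starts on C5, the carbon of the chain that bears the ether oxygen, and H5-O7 forms at the oxygen on selenium. H5-C5 breaks at C5. C3-Se1 breaks at the neighbouring carbon. C5 and C3 are directly bonded, and C5-C3 rises to a double bond. The isopropyl group and the methyl group on Se1 stay as drawn and have no bond on the list of changes.

What is new in the products? One molecule has become two. The vinyl ether `[CH2:3]=[CH:5]OC(C)C` has its new double bond between C5 and C3, with C5 bearing the isopropoxy group and one hydrogen, and C3 bearing two hydrogens. In `C[Se:1][OH:7]`, Se1 bears the methyl group and a singly bonded O7, and O7 now bears the former H5.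

Both barriers count from the reactant at its lowest located minimum, at B3LYP-D3(BJ)/def2-SVP, with geometries and harmonic frequencies of that level, as an ideal gas at 298.15 K and 1 atm; in this class one molecule passes through the saddle point. Added here are the changes in zero-point energy and thermal enthalpy and the entropy term, which is minus the temperature times the change in entropy. 22.9 kcal/mol in electronic energy, 19.6 kcal/mol in free energy: a correction of -3.3 kcal/mol. 69 reactions of the class are counted: their median correction is -3.6 kcal/mol, and four of five run from -4.3 kcal/mol to -3.0 kcal/mol; here it lies inside that range. For a further reaction of the class: its electronic barrier less 3.6 kcal/mol, margin 0.7 kcal/mol: enough in at least four of five counted reactions. 22.9 kcal/mol less 3.6 kcal/mol leaves 19.3 kcal/mol; computed: 19.6 kcal/mol; the gap, 0.3 kcal/mol, lies inside the margin. B3LYP-D3(BJ)/def2-SVP puts this step's electronic barrier too low: on the same geometries ωB97M-V/def2-TZVP gives 32.1 kcal/mol.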